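A: The forecaster could see the two drawn structures, `C/C=C(\C)OC(=O)NN` and `CC(NN)C1(C)OC1=O`, the list of bonds that change, and the method to be used. It could see no energy, no length and no bond order from the calculation.

B: What do the structures themselves say?

A: With labels the step is `C/[CH:1]=[C:3](\C)O[C:8](=O)[NH:7]N>>C[CH:1]([C:3]1(C)O[C:8]1=O)[NH:7]N`. C8 is the carbonyl carbon, joined through oxygen to C3. C8-C3 forms, so a three-membered ring closes that holds C3, the oxygen and C8. N7-C1 forms, and N7-C8 breaks. The nitrogen N7 leaves the carbonyl carbon and ends on the alkene carbon C1, taking its amino group along.

B: How did the forecaster reason toward a barrier?

A: The forecaster argued that cutting the amide-type bond from N7 to C8 should be costly in the gas phase. It reasoned that the small ring with a carbonyl inside should place the product high above the reactant. The forecaster pictured the nitrogen crossing the alkene while the carbonyl carbon bends onto C3, and it thought that this would demand a heavily distorted arrangement. The methyl groups and the terminal amino group were expected to help, but the forecaster judged that they could not pay for the rest. The barrier was therefore expected to be very high.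

B: And the look of the transition state?

A: The forecaster inferred from the costly product that the transition state should be late. The new bond from C8 to C3 was expected to be forming but still long, and the bond from N7 to C8 was expected to be stretched without being severed.

B: Then the geometry. Where does the new carbon-carbon contact stand at the saddle point?

A: The reacting atoms form a ring of four atoms there, and the optimised structure has a C8-C3 distance of 1.64 Å at the transition state. The forecast of 2.05 Å for C8-C3 was 0.41 Å too long.

B: And the bond that has to go?

A: It starts from an N7-C8 distance of 1.37 Å at the reactant end of the path, and the saddle point shows an N7-C8 distance of 1.53 Å at the transition state. On this length, the forecast of 1.95 Å for N7-C8 was 0.42 Å too long.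

B: The third bond had no guess attached. What does it look like?

A: In the same structure one finds an N7-C1 distance of 2.02 Å.

B: How high is the climb? State the convention before the number.

A: Here energies are given in electronic energy at ωB97M-V/def2-TZVP//B3LYP-D3(BJ)/def2-SVP in the gas phase, unless something else is named, and a barrier is counted from the minimum at the reactant end of the path. The computed path has a barrier in electronic energy above the minimum at the reactant end of the path at ωB97M-V/def2-TZVP//B3LYP-D3(BJ)/def2-SVP in the gas phase that comes to 76.4 kcal/mol. The blind forecast of 55.0 kcal/mol for the barrier in electronic energy above the minimum at the reactant end of the path at ωB97M-V/def2-TZVP//B3LYP-D3(BJ)/def2-SVP in the gas phase was 21.4 kcal/mol too low.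

B: How far have the bonds come at the top? Define your measure.

A: In what follows, by bond order is meant the Wiberg bond order in the IAO basis, by charge the IAO charge, at B3LYP-D3(BJ)/def2-SVP. On that measure C8-C3 stands at 62% of its change in bond order at the transition state, and N7-C8 stands at 30% of its change in bond order. For the nitrogen's new bond, N7-C1 stands at 44% of its change in bond order.

B: And averaged over the three?

A: The three forming and breaking bonds have made 46% of their change in bond order on average. As to the position along the path, the blind forecast that the transition state would be late does not hold: the transition state is central.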